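At the reactant end of the path, before any bond has started to change, the two partners have the structures on the left of this scheme: `C[N+:1](=[CH2:2])[N-:3]C(=O)C(F)(F)F.CC[C:5]#[CH:9]>>CC[C:5]1=[CH:9][CH2:2][N:1](C)[N:3]1C(=O)C(F)(F)F`.

In the partner with two nitrogens, N1 carries a methyl group and a formal positive charge, and it is doubly bonded to the methylene end C2. N1 is also bonded to N3, which carries a formal negative charge and the trifluoroacetyl group. In the alkyne, C5 and C9 share a triple bond; C5 carries an ethyl group and C9 a hydrogen.

On the right of the arrow the two partners are joined in a five-membered ring. Going round it, the ring atoms are N1, C2, C9, C5 and N3. Two bonds form, C2-C9 and N3-C5. C2-N1 drops to a single bond. C9-C5, a triple bond on the left, stands as a double bond on the right. As drawn, from left to right, this step is a 1,3-dipolar cycloaddition of an azomethine imine to an alkyne.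

What is open is where the transition state lies, how high it stands, and whether the two new bonds change together or one after the other.

From here on the path carries numbers. Unless something else is named, barriers are counted from the complex of the two partners and given in electronic energy, in the gas phase, at B3LYP-D3(BJ)/def2-SVP. The charges are IAO charges and the bond orders are of Wiberg's kind, in the IAO basis.

Where does the transition state lie? The transition state comes at 25% of the stretch of the path in which the bonds change. The atoms to watch at this place on the path are C2 and C9, N3 and C5: once 25% of the stretch of the path in which the bonds change lies behind, the electronic energy at B3LYP-D3(BJ)/def2-SVP in the gas phase has come to 12.5 kcal/mol above the complex of the two partners; C2-C9 measures 2.05 Å (bond order 0.40), N3-C5 measures 2.61 Å (0.15).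

How high is the barrier at that point? The calculation gives a barrier of 12.5 kcal/mol above the complex of the two partners, in electronic energy at B3LYP-D3(BJ)/def2-SVP in the gas phase. Beside it stands a barrier of 16.2 kcal/mol above the complex of the two partners, in electronic energy at ωB97M-V/def2-TZVP//B3LYP-D3(BJ)/def2-SVP in the gas phase.

Is this transition state early or late? Early or late is judged here by the bond orders: on average the two forming bonds have come 27% of their way at the transition state (early under 40%, late over 60%), which makes it early; the place on the way, in per cent of the stretch, is a second measure.

C2-C9 joins the methylene end to the alkyne carbon that carries the hydrogen. N3-C5 joins the negatively charged nitrogen to the alkyne carbon that carries the ethyl group.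

Do these two bonds change together or one after the other? Along the path C2-C9 changes before N3-C5. In figures, C2-C9 is half changed at 29% of the stretch of the path in which the bonds change, and N3-C5 is half changed at 58% of that stretch. Along the path the bonds change in one stage.

The bonds to look at next are N3-C5 and C2-C9: once 75% of the stretch of the path in which the bonds change lies behind, the electronic energy at B3LYP-D3(BJ)/def2-SVP in the gas phase has come to 20.9 kcal/mol below the complex of the two partners; C2-C9 measures 1.54 Å (bond order 0.98), N3-C5 measures 1.77 Å (0.76).

At 75% of that stretch the path is not yet at its end: the energy there lies 27.6 kcal/mol above the minimum at the product end of the path. For the whole step the calculation finds a reaction energy that comes to -48.5 kcal/mol between the minima at the two ends of the path, in electronic energy at B3LYP-D3(BJ)/def2-SVP in the gas phase.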